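A: How high is the barrier for this palladium step?

B: Take the drawing first. `[Pd+:1]([c:4]1c(-c2ccc([C@H](CC)n3ccnc3)cc2)ccs1)(<-[OH:2][B-:5](O)(O)[c:3]1ccc(F)cc1)<-[P:6](c1ccccc1)(c1ccccc1)c1ccccc1>>[Pd:1]([c:3]1ccc(cc1)F)(<-[OH:2][B:5](O)O)(<-[P:6](c1ccccc1)(c1ccccc1)c1ccccc1)[c:4]1c(-c2ccc([C@@H](n3ccnc3)CC)cc2)ccs1` What happens here is the transmetalation of an aryl boronate to palladium. Pd1 carries C4 of a thiophene ring and O2, a hydroxyl oxygen on boron. Next to C4 the thiophene holds a phenyl ring, whose para carbon bears a stereocentre with an ethyl group and an imidazole ring. B5 holds O2, two further hydroxyl groups and C3 of a para-fluorophenyl ring. The phosphine is triphenylphosphine, bound through P6. The drawing leaves it out, but C3 bridges B5 and Pd1 from the start. Pd1-C3 forms and C3-B5 breaks. This is a single step of the cycle, from a complex treated as formed.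

A: What produced the numbers?

B: Coordinates and energies were obtained with OrbMol v2 (a neural network potential).

A: The forecaster saw only the drawing and reasoned that much of the geometry was already in place, leaving the electron pair of the carbon-boron bond to slide onto the metal. The borate was judged a good donor and the cationic metal a strong acceptor, which argued for a modest barrier, while the strongly held phosphine opposite C3 and the strained four-membered ring pushed the other way. The fluorine was thought to matter little. The step was expected to run clearly downhill, as the charged pair collapsed to a neutral complex and a strong metal-aryl bond replaced the carbon-boron bond, though the weakly held boric acid opposite the strong thienyl donor C4 limited the gain. The saddle point was placed somewhat early, with C3 still bridging both centres.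

B: Now the calculation. The measure is gas-phase electronic energy, from the first minimum, save where noted. The step passes through a saddle point 11.5 kcal/mol above the start in electronic energy and carries a free energy barrier of 10.8 kcal/mol at 298 K (Grimme's treatment of low modes). The path was traced from a single starting conformer. The guess for the barrier in electronic energy, 11.0 kcal/mol, turned out 0.5 kcal/mol too low. The second minimum sits 2.4 kcal/mol below the first in electronic energy. For end minus start in electronic energy the forecast stood at -17.0 kcal/mol, 14.6 kcal/mol too low. In free energy at 298 K the end lies at -3.7 kcal/mol against the start. The end complex faces a barrier of 13.9 kcal/mol in electronic energy for the way back.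

A: What does the saddle point look like?

B: Around Pd1, C3 faces P6 and O2 faces C4 in the transition state. At the transition state the angle P6-Pd1-C3 is 175°, at the end 177°. At the saddle point Pd1-C3 stands at 2.16 Å; it is 2.35 Å at the start and 2.04 Å at the end. For the forming bond at the transition state the forecast stood at 2.20 Å, 0.04 Å too long. At the start C3-B5 is 1.65 Å, at the saddle point 1.99 Å. On the breaking bond at the transition state the forecaster offered 1.85 Å, which is 0.14 Å too short. B5-O2 moves from 1.54 Å at the start to 1.47 Å at the saddle and to 1.40 Å at the end. The sum of the three oxygen-boron-oxygen angles at B5 reads 342° at the saddle, against 329° at the start and 360° at the end. Pd1-C4 passes from 1.98 Å through 1.98 Å in the transition structure to 1.97 Å.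

A: What was the calculation trained on?

B: The potential mimics ωB97M-V in def2-TZVPD.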